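`O=[C:7]=[CH:3]Br.C[CH:6]=[O:5]>>C[C@H:6]1[C@@H:3](Br)[C:7](=O)[O:5]1`

`O=[C:7]=[CH:3]Br.COC(=O)[CH:6]=[O:5]>>COC(=O)[C@@H:6]1[C@H:3](Br)[C:7](=O)[O:5]1`

The pair shown is made of two reactions of a single class: each time, from left to right as drawn, a [2+2] cycloaddition of a ketene with a carbonyl compound to a beta-lactone.

Same ketene on the left in both: C3 carries the bromine and one hydrogen and is double-bonded to C7, and C7 is double-bonded in turn to an oxygen that has no label. Its partner on the left is an aldehyde both times, with C6 double-bonded to O5 and carrying one hydrogen. The right-hand side is a single molecule in each member: a four-membered ring of C3, C6, O5 and C7. Two bonds form, C3-C6 and C7-O5. Nothing between the labelled atoms is gone altogether: C3-C7 drops to a single bond, and C6-O5 drops to a single bond. The one group that differs is the remaining substituent on C6: a methyl group in the methyl member, a methoxycarbonyl group in the methoxycarbonyl member, attached through its carbonyl carbon. Its position is directly on an atom whose bonds change, on both sides of the arrow. On the left that atom is the aldehyde carbon; on the right it is the ring carbon bonded to both O5 and C3.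

What is compared throughout is the electronic reaction energy in the gas phase; a difference of 1.0 kcal/mol or less is too close to call; above that, the lower reaction energy is the more negative or less positive one; one definition serves both members: right-hand side less left-hand side, taken between the separate, relaxed molecules of the two sides; the structures of reactants and products were optimised once, at B3LYP-D3(BJ)/def2-SVP, and both levels use them.

Taken at M06-2X/def2-TZVP, the reaction energy is -35.5 kcal/mol in the methyl member's case and -37.5 kcal/mol in the methoxycarbonyl member's; the methoxycarbonyl member's reaction energy is the lower of the two, by 2.0 kcal/mol.

At ωB97M-V/def2-TZVP, -36.5 kcal/mol is computed as the reaction energy of the methyl member, -38.9 kcal/mol as that of the methoxycarbonyl member, so that the methoxycarbonyl member lies 2.4 kcal/mol lower.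

The difference, the methoxycarbonyl member's reaction energy less the methyl member's, is what a formal exchange would cost or give: the methoxycarbonyl member's reaction forwards together with the methyl member's backwards.

From M06-2X/def2-TZVP to ωB97M-V/def2-TZVP, -1.0 kcal/mol is the shift of the methyl member's reaction energy and -1.4 kcal/mol that of the methoxycarbonyl member's; that takes the difference from -2.0 kcal/mol to -2.4 kcal/mol: a change of 0.4 kcal/mol.

For this class the count runs over 461 pairs, which draw on 357 reactions: a pair's difference changes by a median of 0.3 kcal/mol, against 1.6 kcal/mol for a reaction energy alone, both as sizes; in eight pairs out of ten the change is 0.5 kcal/mol or less; of 388 pairs with a lower member at M06-2X/def2-TZVP, that member is still the lower at ωB97M-V/def2-TZVP in 384, the other one in none, and the call is too close in 4; this pair is one of the pairs counted for the class.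

For a pair of the class that was not counted, the difference at M06-2X/def2-TZVP serves as the estimate at ωB97M-V/def2-TZVP, to within 0.5 kcal/mol eight times out of ten; in 384 of the 388 ranked pairs the lower member stays the same; for a single reaction energy the median shift is 1.6 kcal/mol: at least twice a difference's 0.3 kcal/mol; the accuracy of either level is not what these counts test.

In this pair the difference changes by 0.4 kcal/mol, within the rule's 0.5 kcal/mol; the ranking is the same both times: the methoxycarbonyl member lies lower at M06-2X/def2-TZVP and at ωB97M-V/def2-TZVP.

How often such an estimate holds was counted on some computed cases of the class; for further cases it may hold less often.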